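`CC(=O)OCC/[C:4]([CH2:2]COC(C)=O)=[O+:3]/[O-:8]>>CC(=O)OCC/[C:4](=[CH:2]/COC(C)=O)[O:3][OH:8]`

`CC/[C:4]([CH2:2]C)=[O+:3]/[O-:8]>>CC/[C:4](=[CH:2]/C)[O:3][OH:8]`

Read from left to right, both reactions drawn here are of one class: each is a 1,4-shift of a hydrogen from the syn alkyl group of a carbonyl oxide to its end oxygen.

Both reactions start from a carbonyl oxide, and the reacting atoms are the same in each. C4 is the carbonyl oxide carbon. It is double-bonded to the central oxygen O3, which carries the positive charge, and O3 is singly bonded to the end oxygen O8, which carries the negative charge. C4 also holds two alkyl arms. The arm that reacts starts at C2, a carbon bearing the hydrogen H2.

In both reactions the H2-O8 bond forms and the H2-C2 bond breaks. C2-C4 rises to a double bond, and C4-O3 drops to a single bond.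

The group that changes sits directly on C2, an atom that loses its bond to H2 and ends up in the new double bond. In the acetoxymethyl member this group is a methylene carbon carrying an acetate ester through its oxygen. In the methyl member it is a plain methyl group. The arm on the other side of C4 takes no part in these bond changes, and it is drawn with the matching group on its methylene carbon in each member.

Each product is a neutral vinyl hydroperoxide, with the hydroperoxide group on C4 and, on C2, the changed group and one remaining hydrogen.

The geometries come from the gas phase for both media; which barrier is the lower is said only for gaps over 1.0 kcal/mol; the numbers compared are electronic energies at B3LYP-D3(BJ)/def2-SVP; both members' barriers are counted from the reactant at its lowest located minimum. The acetoxymethyl member comes to a barrier of 17.3 kcal/mol in the gas phase, the methyl member to one of 18.8 kcal/mol; between the two lies a gap of 1.5 kcal/mol, the acetoxymethyl member being the lower. The barriers in a conductor-like polarizable continuum model of toluene are 18.4 kcal/mol for the acetoxymethyl member and 20.8 kcal/mol for the methyl member; the gap is 2.4 kcal/mol, and the lower barrier is the acetoxymethyl member's. With the change of medium the acetoxymethyl member's barrier moves by +1.1 kcal/mol and the methyl member's by +2.0 kcal/mol; with its sign, as the methyl member's barrier less the acetoxymethyl member's, the gap reads +1.5 kcal/mol and then +2.4 kcal/mol: a move of 0.9 kcal/mol. Over 82 counted pairs, made of 38 reactions of this class, a single barrier moves by a median of 1.1 kcal/mol, the gap of a pair by a median of 0.4 kcal/mol, signs left aside; eight of ten gaps keep within 1.0 kcal/mol; where the gap is called in the gas phase, in 54 pairs, the order holds in the conductor-like model of toluene in 48, turns in none and is too close to call in 6; this pair is one of those counted. Where a further pair of the class comes in, what the gap is in the gas phase serves as the estimate in the conductor-like model of toluene, and 1.0 kcal/mol is what eight of ten keep within; against a gap's 0.4 kcal/mol, a barrier's own median move is 1.1 kcal/mol: twice as much or more; what is counted is how the change of medium carries through a pair, not the error of the continuum model. This pair's gap moves by 0.9 kcal/mol, within the 1.0 kcal/mol that eight of ten keep; the acetoxymethyl member has the lower barrier in the gas phase and in the conductor-like model of toluene alike: the order holds.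

How often such an estimate holds was counted on some computed cases of the class; for further cases it may hold less often.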